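`C=C(/[CH:9]=[CH:5]\O)[NH:7]C`

N7-C5 and C5-C9: which of these has to be made and which has to be broken in the step `C=C(/[CH:9]=[CH:5]\O)[NH:7]C>>C=C1[CH-:9][C@@H:5](O)[N@@H+:7]1C`? In this step a carbon-nitrogen bond forms and a carbon-carbon double bond becomes a single bond; the steps of its class, steps that start from one molecule, taken from a public data set and computed anew, all share this pattern of bonds between the same elements. Of a structure only the changing bonds, and which of them have an atom in common, decide on membership; 10 non-hydrogen atoms is the largest member's size.

The reactant is a single open-chain molecule with no formal charge and no ring. It is a diene: a methylene end is double-bonded to an unlabelled carbon, that carbon is singly bonded to C9, and C9 is double-bonded to C5. The unlabelled carbon also carries N7, an amine nitrogen with one hydrogen and one methyl group. C9 carries one hydrogen; C5 carries one hydrogen and a hydroxyl group. As drawn, the hydroxyl group stands cis to the unlabelled carbon across C5-C9. N7 and C5 have no bond between them in the reactant, and the chain joins them only through the unlabelled carbon and C9.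

The answer to the question is short: no bond has to break. N7-C5 forms, and C5-C9 drops to a single bond. The new N7-C5 bond closes a four-membered ring of N7, C5, C9 and the unlabelled carbon. N7 now bears a formal positive charge and keeps its hydrogen and its methyl group. C9 bears a formal negative charge. C5 is now a saturated carbon with single bonds to N7, C9, the hydroxyl oxygen and its hydrogen. The product is drawn with a defined configuration at both C5 and N7.

The two barriers are taken from the minimum at the reactant end of the path; one level serves throughout, B3LYP-D3(BJ)/def2-SVP, for geometries and harmonic frequencies too; free energies are for an ideal gas at 1 atm, 298.15 K; in this class one molecule passes through the saddle point. A free energy of activation holds more than the electronic barrier: the changes in zero-point energy and thermal enthalpy, and the entropy change times minus the temperature. -2.0 kcal/mol: that is the correction of this step, whose barrier is 64.2 kcal/mol in electronic energy and 62.2 kcal/mol in free energy. -1.3 kcal/mol is the median correction over 77 of the class's steps, and -2.6 kcal/mol to 0.0 kcal/mol holds four in five of them; the step told here lies inside that range. An estimate for a further step of the class: its electronic barrier with 1.3 kcal/mol taken off, give or take 1.3 kcal/mol; at least four counted steps in five bear that out. Applied here the rule yields 62.9 kcal/mol, the calculation 62.2 kcal/mol; that leaves 0.7 kcal/mol, which is inside the margin.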